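`C/[N:1]=[N+:5](\C)[N-:2]C(=O)C(F)(F)F.FC(F)(F)[C:4]#[CH:7]>>C[N:1]1[N:5](C)[N:2](C(=O)C(F)(F)F)[CH:7]=[C:4]1C(F)(F)F`

`C/[N:1]=[N+:5](\C)[N-:2]C(=O)C(F)(F)F.C[C:4]#[CH:7]>>C[N:1]1[N:5](C)[N:2](C(=O)C(F)(F)F)[CH:7]=[C:4]1C`

The two reactions shown share their class: either one, taken from left to right as drawn, is a 1,3-dipolar cycloaddition of an azimine to an alkyne.

The one change between the two reactions is the group on C4 of the alkyne: a trifluoromethyl group in the trifluoromethyl member, a methyl group in the methyl member.

On the left-hand side of each member stand two separate molecules. One is the azimine, an open chain of three nitrogens, N1, N5 and N2. N1 carries a methyl group, N5 carries a methyl group and a formal positive charge, and N2 carries a formal negative charge and a trifluoroacetyl group. The other is the alkyne, with C4 triple-bonded to C7, a hydrogen on C7 and the varied group on C4. On the right-hand side of each member stands one molecule, a five-membered ring running N1, N5, N2, C7, C4 and back to N1.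

The right-hand side has two bonds that the left-hand side lacks: N1-C4 forms and N2-C7 forms. N1-N5 drops to a single bond, and C4-C7 drops to a double bond. No link between two atoms is lost altogether, and the two formal charges of the left-hand side are gone on the right.

The varied group is attached to C4 on both sides, directly on an atom whose bonds change. On the left-hand side that carbon is an end of the alkyne; on the right-hand side it is a ring carbon bonded to N1 and C7.

The four numbers rest on the structures optimised in the gas phase; what is compared throughout is the electronic reaction energy at B3LYP-D3(BJ)/def2-SVP; a difference of 1.0 kcal/mol or less is too close to call; above that, the lower reaction energy is the more negative or less positive one; right-hand side less left-hand side, taken between the separate, relaxed molecules of the two sides: that is either member's reaction energy.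

In the gas phase, -68.7 kcal/mol is computed as the reaction energy of the trifluoromethyl member, -62.4 kcal/mol as that of the methyl member, so that the trifluoromethyl member lies 6.3 kcal/mol lower.

The reaction energies in a conductor-like polarizable continuum model of toluene are -63.9 kcal/mol (the trifluoromethyl member) and -57.7 kcal/mol (the methyl member): the trifluoromethyl member is lower in reaction energy by 6.2 kcal/mol.

Run the methyl member's reaction forwards and the trifluoromethyl member's backwards, on paper: the energy of that exchange is the methyl member's reaction energy less the trifluoromethyl member's.

Putting the conductor-like model of toluene in place of the gas phase shifts the trifluoromethyl member's reaction energy by +4.8 kcal/mol and the methyl member's by +4.7 kcal/mol: the difference goes from +6.3 kcal/mol to +6.2 kcal/mol, a change of 0.1 kcal/mol.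

For this class the count runs over 570 pairs, which draw on 377 reactions: the median sizes are 3.7 kcal/mol for the shift of a reaction energy and 0.8 kcal/mol for the change of a difference; in eight pairs out of ten the change stays at 1.7 kcal/mol or less; of 447 pairs with a lower member in the gas phase, that member is still the lower in the conductor-like model of toluene in 423, the other one in none, and the call is too close in 24; that count includes this pair.

On a further pair from this class, take the difference as it stands in the gas phase and use that value in the conductor-like model of toluene: eight pairs out of ten stay within 1.7 kcal/mol; the lower member stays the lower in 423 of 447 pairs that can be ranked; one reaction energy alone shifts by 3.7 kcal/mol in the median, at least double the 0.8 kcal/mol of a difference; whether the continuum model is right in itself, these counts do not say.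

Carried over unchanged, this pair's difference would be off by 0.1 kcal/mol, within the 1.7 kcal/mol allowed; the trifluoromethyl member stays the lower member, in the gas phase and in the conductor-like model of toluene.

How often such an estimate holds was counted on some computed cases of the class; for further cases it may hold less often.

The gas-phase reaction energies are better taken from ωB97M-V/def2-TZVP, which on the same geometries gives -65.2 kcal/mol for the trifluoromethyl member and -59.7 kcal/mol for the methyl member.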